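The structures `N(c1ccc(cc1)Br)c1c(N(C(c2ccncc2)=O)C[CH:7]=[CH2:1])[c:8]c(C(F)(F)F)cc1>>c1cc(Nc2ccc(C(F)(F)F)[c:8]3[C@@H:7](CN(C(c4ccncc4)=O)c23)[CH2:1])ccc1Br` show what surrounds the reacting atoms. C8 is a ring carbon flanked by the carbon with the trifluoromethyl group and the carbon with the amide nitrogen. C7 is the inner alkene carbon of the allyl group on that nitrogen, and C1 is its terminal methylene. The same nitrogen carries a carbonyl group with a pyridine ring, and the bromophenylamino group sits on the next ring carbon along. C7-C8 forms, and C1-C7 drops to a single bond, which leaves the unpaired electron on C1 in the product.

The drawing shows a five-membered ring closure by an aryl radical on an allyl group.

The forecaster reasoned that an unpaired electron in an in-plane orbital with much s character would be poorly stabilised. The forecaster reasoned that trading this radical and an alkene pi bond for a new carbon-carbon sigma bond would release much energy, and that the transition state should be early. It expected the short tether through the amide nitrogen to add some cost. It argued that the trifluoromethyl group should make the radical more electrophilic and might lower the barrier slightly. The forecaster reasoned that an early transition state would keep the forming bond long, and that the five-membered closure would pull it slightly shorter than in an open addition.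

The computation yields a C7-C8 separation of 2.34 Å at the saddle point, against C7-C8 at 1.53 Å at the path's end. The blind forecast of 2.27 Å for C7-C8 at the transition state turned out 0.07 Å too short. The alkene bond appears as C1-C7 at 1.32 Å at the path's start, C1-C7 at 1.34 Å in the transition state and C1-C7 at 1.49 Å in the path's last minimum.

Now the energies: the measure is gas-phase electronic energy, from the starting minimum. OrbMol v2 (a neural network potential) gave the geometries and energies. The ring closure has a barrier that comes to 3.3 kcal/mol. The blind forecast of 6.0 kcal/mol for the barrier came out 2.7 kcal/mol too high. The balance of the step is a reaction energy of -32.8 kcal/mol from start to end of the path. The barrier rests on one starting conformer. The potential mimics ωB97M-V/def2-TZVPD.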